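Which bonds change in the step `COC(=O)[C:10]1=[C:9](Br)[N:7](C)[C:2](=[O:8])[C:5]1=[O:6]>>COC(=O)[C:10](/[C:9](Br)=[N:7]/C)=[C:5]=[O:6].[C-:2]#[O+:8]`, what barrier does it have in two kinds of calculation, and what does that say for a next step of its class?

The reactant `COC(=O)[C:10]1=[C:9](Br)[N:7](C)[C:2](=[O:8])[C:5]1=[O:6]` is a five-membered ring of N7, C2, C5, C10 and C9. N7 carries a methyl group and is bonded to C9 and to C2. C2 is a carbonyl carbon with O8, and it stands next to a second carbonyl carbon, C5, with O6. C10 carries the methyl ester group, C9 carries bromine, and a double bond joins C10 and C9. The step drawn here, read from left to right, is a loss of carbon monoxide from a pyrrole-2,3-dione to an imidoylketene.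

The products are `C/[N:7]=[C:9](\Br)[C:10](=[C:5]=[O:6])C(=O)OC` and `[C-:2]#[O+:8]`, so one molecule becomes two. Two ring bonds break, N7-C2 and C2-C5. These are the two bonds that hold C2 in the ring: the ring opens, and C2 leaves with O8 as carbon monoxide. C2 then bears O8 alone. C2-O8, a double bond in the reactant, is drawn as a triple bond in the product, with a formal minus charge on C2 and a formal plus charge on O8.

In the open chain, N7-C9 rises to a double bond, and N7 now bears its methyl group and C9. C10-C9 drops to a single bond. C5-C10 rises to a double bond, and C5 now stands between C10 and O6 as the carbon of the ketene unit. The bromine on C9 and the methyl ester group on C10 stay where they are drawn in the reactant.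

Geometries from B3LYP-D3(BJ)/def2-SVP; on them electronic energies in the gas phase, barriers from the reactant at its lowest located minimum. The barrier of this step: 39.0 kcal/mol at M06-2X/def2-TZVP; 39.6 kcal/mol at ωB97M-V/def2-TZVP; the move, +0.6 kcal/mol. Among the 176 steps of its class computed alike the median move is +0.1 kcal/mol; between -0.3 kcal/mol and +0.5 kcal/mol lie eight of ten: this step lies over the upper end of that span. Between M06-2X/def2-TZVP and ωB97M-V/def2-TZVP the class's median move is small, +0.1 kcal/mol: on a next step of this class computed alike it is the allowance that counts: 0.4 kcal/mol around the barrier at M06-2X/def2-TZVP with the median added, as in eight of ten or more of these steps. For this step the sum did not come within the allowance: 39.1 kcal/mol, 0.5 kcal/mol from its barrier at ωB97M-V/def2-TZVP; with nothing added the two barriers lie 0.6 kcal/mol apart; this step is one of the 176 steps counted.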